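`C[C:8](C)=[N+:7](Cc1ccccc1)[BH3-:5]>>C[CH:8](C)[N:7](Cc1ccccc1)[BH2:5]`

`C[C:8](C)=[N+:7](c1ccco1)[BH3-:5]>>C[CH:8](C)[N:7](c1ccco1)[BH2:5]`

One class holds both reactions shown: taken from left to right as drawn, either one is a hydride shift from boron to carbon in the Lewis adduct of a borane and an imine.

The benzyl member and the 2-furyl member share the reacting atoms H5, B5, N7 and C8. On the left-hand side of each stands a Lewis adduct: B5 bears three hydrogens, H5 among them, and a negative formal charge, and it is bonded to N7, which bears a positive formal charge and is double-bonded to C8, a carbon with two methyl groups. On the right-hand side of each stands a molecule with no formal charges. The right-hand side has the H5-C8 bond, which the left-hand side lacks; the B5-H5 bond is lost, and C8-N7 drops to a single bond. One group differs between the benzyl member and the 2-furyl member, and it stands on N7, an atom whose bonds change, on both sides of each reaction. In the benzyl member that group is a benzyl group: a methylene carbon on N7 carries a six-membered phenyl ring. In the 2-furyl member it is a 2-furyl group: a five-membered ring of four carbons and one oxygen, bonded to N7 through a ring carbon next to that oxygen.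

Either member's reaction energy is a difference between the reactant and the product, each at its lowest located minimum: right-hand side less left-hand side; lower means further towards the negative; at 1.0 kcal/mol or less apart, two reaction energies are too close to call; the reaction energies compared are electronic ones, from the single level B3LYP-D3(BJ)/def2-SVP; in the solvent model no structure is relaxed again: reactants and products stand as optimised in the gas phase. In the gas phase, -23.1 kcal/mol is computed as the reaction energy of the benzyl member, -26.8 kcal/mol as that of the 2-furyl member; the 2-furyl member's reaction energy is the lower of the two, by 3.7 kcal/mol. In a conductor-like polarizable continuum model of acetonitrile the benzyl member shows a reaction energy of -16.9 kcal/mol, the 2-furyl member one of -20.7 kcal/mol; the 2-furyl member's reaction energy is the lower of the two, by 3.8 kcal/mol. Run the 2-furyl member's reaction forwards and the benzyl member's backwards, on paper: the energy of that exchange is the 2-furyl member's reaction energy less the benzyl member's. The shifts from the gas phase to the conductor-like model of acetonitrile are +6.2 kcal/mol (the benzyl member) and +6.1 kcal/mol (the 2-furyl member); the difference was -3.7 kcal/mol and becomes -3.8 kcal/mol: a change of 0.1 kcal/mol. In this class, where 115 pairs of 80 reactions are counted, the median sizes are 5.5 kcal/mol for the shift of a reaction energy and 0.6 kcal/mol for the change of a difference; in eight pairs out of ten the change stays at 1.0 kcal/mol or less; a lower member is named in the gas phase in 79 pairs; in the conductor-like model of acetonitrile that member stays lower in 69, gives way in none, and the call is too close in 10; this pair was itself counted. In the case of one more pair from this class, take the difference in the conductor-like model of acetonitrile to be its value in the gas phase: within 1.0 kcal/mol of that value eight times out of ten; in 69 of the 79 ranked pairs the lower member stays the same; the 0.6 kcal/mol of a difference compares with 5.5 kcal/mol for a reaction energy on its own: at least double; the 1.0 kcal/mol reflects how the differences scatter, not how accurate the continuum model is. Held against that rule, this pair's difference changes by 0.1 kcal/mol, within the rule's 1.0 kcal/mol; the ranking is the same both times: the 2-furyl member lies lower in the gas phase and in the conductor-like model of acetonitrile.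

How often such an estimate holds was counted on some computed cases of the class; for further cases it may hold less often.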